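The trifluoromethyl member is `CC[C:2]#[N+:4][CH2-:5].FC(F)(F)[CH:3]=[CH2:8]>>CC[C:2]1=[N:4][CH2:5][CH2:8][C@@H:3]1C(F)(F)F`, and the methylseleno member is `CC[C:2]#[N+:4][CH2-:5].C[Se][CH:3]=[CH2:8]>>CC[C:2]1=[N:4][CH2:5][CH2:8][C@@H:3]1[Se]C`.

One class holds both reactions shown: taken from left to right as drawn, either one is a 1,3-dipolar cycloaddition of a nitrile ylide to an alkene.

One group is exchanged between the two structures: the trifluoromethyl member carries a trifluoromethyl group where the methylseleno member carries a methylseleno group, bound through selenium. On the left-hand side of each reaction stand two separate molecules. One is the same nitrile ylide in both members, with C2 triply bonded to N4, a formal positive charge on N4 and a formal negative charge on the methylene carbon C5. The other is a terminal alkene, with a double bond between C3 and the methylene carbon C8. The right-hand side of each reaction is one neutral molecule built on a five-membered ring. Two bonds stand on the right-hand side that the left-hand side lacks, C2-C3 and C5-C8, and they form in both members. C3-C8 drops to a single bond. The carbon-nitrogen triple bond is a double bond on the right-hand side, and both formal charges are gone. The exchanged group is bonded to C3 on both sides of each reaction, to an alkene carbon on the left and to a ring carbon and stereocentre on the right, so it sits directly on an atom whose bonds change.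

Gas phase and electronic energy are common to the four reaction energies; right-hand side less left-hand side, taken between the separate, relaxed molecules of the two sides: that is either member's reaction energy; the same structures, those optimised at B3LYP-D3(BJ)/def2-SVP, are used at both levels; lower means further towards the negative; at 1.0 kcal/mol or less apart, two reaction energies are too close to call.

The reaction energies at M06-2X/def2-TZVP are -77.3 kcal/mol (the trifluoromethyl member) and -75.6 kcal/mol (the methylseleno member), so that the trifluoromethyl member lies 1.7 kcal/mol lower.

For the reaction energy at ωB97M-V/def2-TZVP the calculation returns -80.9 kcal/mol for the trifluoromethyl member and -79.5 kcal/mol for the methylseleno member; the two differ by 1.4 kcal/mol, with the trifluoromethyl member the lower.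

The methylseleno member's reaction energy less the trifluoromethyl member's equals the energy of an exchange on paper, in which the methylseleno member's reaction runs forwards and the trifluoromethyl member's backwards.

As the level changes, the trifluoromethyl member's reaction energy shifts by -3.6 kcal/mol, the methylseleno member's by -3.9 kcal/mol; that takes the difference from +1.7 kcal/mol to +1.4 kcal/mol: a change of 0.3 kcal/mol.

The count for this class covers 328 pairs built from 315 reactions: the median sizes are 3.7 kcal/mol for the shift of a reaction energy and 0.2 kcal/mol for the change of a difference; in eight pairs out of ten the change stays at 0.4 kcal/mol or less; ranking is possible at M06-2X/def2-TZVP for 211 pairs: at ωB97M-V/def2-TZVP the ranking comes out the same in 201, opposite in none, too close to call in 10; this pair was itself counted for the class.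

For one more pair from the class, the difference at M06-2X/def2-TZVP is kept as the estimate at ωB97M-V/def2-TZVP, with 0.4 kcal/mol either way covering eight cases out of ten; of the 211 ranked pairs the ranking survives in 201; single reaction energies are shifted at least twice as much, 3.7 kcal/mol against 0.2 kcal/mol in the median; the accuracy of either level is not what these counts test.

The rule, applied to this pair, misses by 0.3 kcal/mol, within the 0.4 kcal/mol allowed; the trifluoromethyl member stays the lower member, at M06-2X/def2-TZVP and at ωB97M-V/def2-TZVP.

How often such an estimate holds was counted on some computed cases of the class; for further cases it may hold less often.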